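The bonds to be made and broken in `C[C:8]1=[CH:4][C:5](=O)[C@:7]1(C)C1OCCO1>>C/[C:8]([CH:4]=[C:5]=O)=[C:7](\C)C1OCCO1` all lie among four carbons: C5-C7, C5-C4, C8-C7 and C4-C8. On the left stands a cyclobutenone, whose four-membered ring runs from C8 through C4, C5 and C7 back to C8. C8 carries a methyl group and is doubly bonded to C4, which carries the one ring hydrogen. C5 is the carbonyl carbon. C7 is a quaternary stereocentre, bonded to C5 and C8 and bearing a methyl group and a dioxolane ring, attached through that ring's acetal carbon. The dioxolane ring is drawn the same on both sides of the arrow, and so are both methyl groups.

No bond forms between atoms that were apart. C5-C7 breaks, and this one cut opens the ring, so the product is an open chain that reads C7, C8, C4, C5, then oxygen. The electrons of the broken bond have to end up somewhere. C5-C4 rises to a double bond, and C5 keeps its double bond to oxygen, so C5 is now the central carbon of a ketene. C4-C8 drops to a single bond. C8-C7 rises to a double bond, and C7 is an alkene carbon on the right of the arrow. The product as drawn has the two methyl groups cis across C8-C7, with the dioxolane ring cis to the arm that holds C4. The four-membered ring has thus become a vinylketene. How high is the barrier to this opening?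

No structure was relaxed in a solvent: each number there rests on single points at the gas-phase geometries and is set against the gas phase; energies are electronic, at B3LYP-D3(BJ)/def2-SVP, the barrier counted from the minimum at the reactant end of the path; 0.5 kcal/mol or less counts as about the same. The calculation gives this ring opening a barrier of 29.0 kcal/mol in the gas phase. With the conductor-like model, acetonitrile raises the barrier by 1.7 kcal/mol; toluene raises it by 0.9 kcal/mol. With SMD, acetonitrile raises the barrier by 1.8 kcal/mol; toluene raises it by 1.2 kcal/mol. Which of the two continuum models is used, the conductor-like one or SMD, moves the barrier by no more than 0.5 kcal/mol for either solvent. The charges are IAO charges. The labelled atoms are the ring carbons C4, C5, C7 and C8 of the cyclobutenone as drawn, and the bonds that change at them are C5-C7, C5-C4, C8-C7 and C4-C8. The labelled atoms bear 0.17 e more charge, whatever its sign, at the transition state than at the reactant end of the path. Take 100 steps computed alike whose labelled atoms bear over 0.10 e more charge, signs aside, at the transition state: acetonitrile in the conductor-like model lowers the barrier in 64 of them, leaves it about the same in 20 and raises it in 16; this step is among the 16 with the higher barrier; in SMD acetonitrile raises this step's barrier.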